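Bonds to make and break in `CS[C:8](=[S:6])[O:3][CH2:2]/[CH:4]=[CH:5]/c1ccccn1>>CS[C:8]([S:6][C@H:5](c1ccccn1)[CH:4]=[CH2:2])=[O:3]`: S6-C5 forms and O3-C2 breaks. As drawn, from left to right, this step is a [3,3] rearrangement of an O-allylic thiono compound to the S-allylic thiolo compound, drawn as one step. Setting the two sides against each other, C8 stays joined to both O3 and S6, and its double bond changes partner. C8-O3 rises to a double bond and S6-C8 drops to a single bond. Along the chain, C2-C4 rises to a double bond and C4-C5 drops to a single bond. The carbon that bears the pyridine ring, C5, is the one that ends up on sulfur. S6, C8, O3, C2, C4 and C5 make up the ring of six atoms at the saddle point, and that ring is a boat.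

How high is the climb to that saddle point, and what exactly do I mean when I write "the barrier"? How far does the number move with the kind of energy, with the level and with the medium?

Convention for these notes: energies are given in electronic energy at ωB97M-V/def2-TZVP//B3LYP-D3(BJ)/def2-SVP in the gas phase and a barrier is counted from the reactant at its lowest located minimum, unless something else is named. For the bare electronic energy, the calculation gives a 30.8 kcal/mol barrier in electronic energy above the reactant at its lowest located minimum at ωB97M-V/def2-TZVP//B3LYP-D3(BJ)/def2-SVP in the gas phase. Zero-point energy brings us to a 28.9 kcal/mol barrier in electronic energy with zero-point energy above the reactant at its lowest located minimum at ωB97M-V/def2-TZVP//B3LYP-D3(BJ)/def2-SVP in the gas phase. The barrier, counted from the reactant at its lowest located minimum, falls by 1.9 kcal/mol when electronic energy with zero-point energy takes the place of electronic energy at B3LYP-D3(BJ)/def2-SVP in the gas phase. Enthalpy leads to a 28.9 kcal/mol barrier in enthalpy above the reactant at its lowest located minimum at ωB97M-V/def2-TZVP//B3LYP-D3(BJ)/def2-SVP in the gas phase. The barrier, counted from the reactant at its lowest located minimum, falls by 1.9 kcal/mol when enthalpy takes the place of electronic energy at B3LYP-D3(BJ)/def2-SVP in the gas phase.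

Note for later: the free energy of activation is the difference in Gibbs free energy between the saddle point and the reactant, the quantity that goes into the rate constant through the exponential.

The harmonic treatment yields a 29.2 kcal/mol barrier in free energy (harmonic, 1 atm) above the reactant at its lowest located minimum at ωB97M-V/def2-TZVP//B3LYP-D3(BJ)/def2-SVP in the gas phase. The barrier, counted from the reactant at its lowest located minimum, falls by 1.6 kcal/mol when free energy (harmonic, 1 atm) takes the place of electronic energy at B3LYP-D3(BJ)/def2-SVP in the gas phase. Treating the low modes after Grimme yields a 29.2 kcal/mol barrier in free energy (low modes after Grimme, 1 atm) above the reactant at its lowest located minimum at ωB97M-V/def2-TZVP//B3LYP-D3(BJ)/def2-SVP in the gas phase. Changing the standard state, harmonic again, leads to a 29.2 kcal/mol barrier in free energy (harmonic, 1 M) above the reactant at its lowest located minimum at ωB97M-V/def2-TZVP//B3LYP-D3(BJ)/def2-SVP in the gas phase. With both changes in place I note down a 29.2 kcal/mol barrier in free energy (low modes after Grimme, 1 M) above the reactant at its lowest located minimum at ωB97M-V/def2-TZVP//B3LYP-D3(BJ)/def2-SVP in the gas phase.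

Now the same geometries at other levels. Keeping the structures of the saddle point and of the minima on both sides as B3LYP-D3(BJ)/def2-SVP gave them, the barrier in electronic energy above the reactant at its lowest located minimum in the gas phase is 24.7 kcal/mol at B3LYP-D3(BJ)/def2-SVP, 23.6 kcal/mol at B3LYP-D3(BJ)/6-31G(d), 22.9 kcal/mol at B3LYP-D3(BJ)/def2-TZVP, 31.0 kcal/mol at M06-2X/6-311+G(d,p) and 30.8 kcal/mol at ωB97M-V/def2-TZVP. Set against B3LYP-D3(BJ)/def2-SVP, B3LYP-D3(BJ)/def2-TZVP//B3LYP-D3(BJ)/def2-SVP lowers the barrier, counted from the reactant at its lowest located minimum, by 1.8 kcal/mol; both barriers are in electronic energy in the gas phase. Next to that, set against B3LYP-D3(BJ)/def2-SVP, M06-2X/6-311+G(d,p)//B3LYP-D3(BJ)/def2-SVP raises the barrier, counted from the reactant at its lowest located minimum, by 6.3 kcal/mol; both barriers are in electronic energy in the gas phase.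

Last come the continuum media. The barrier, counted from the reactant at its lowest located minimum, falls by 1.4 kcal/mol on the way from the gas phase into a conductor-like polarizable continuum model of toluene, at B3LYP-D3(BJ)/def2-SVP, in electronic energy. The barrier, counted from the reactant at its lowest located minimum, moves by 0.9 kcal/mol on the way from the gas phase into the SMD (solvation model based on density) continuum model of toluene, at B3LYP-D3(BJ)/def2-SVP, in electronic energy: the two values count as about the same. The barrier, counted from the reactant at its lowest located minimum, falls by 2.6 kcal/mol on the way from the gas phase into a conductor-like polarizable continuum model of acetonitrile, at B3LYP-D3(BJ)/def2-SVP, in electronic energy. The barrier, counted from the reactant at its lowest located minimum, falls by 2.3 kcal/mol on the way from the gas phase into the SMD (solvation model based on density) continuum model of acetonitrile, at B3LYP-D3(BJ)/def2-SVP, in electronic energy.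

Where does the step lead? The step has a reaction energy of -5.1 kcal/mol in electronic energy between the minima at the two ends of the path at B3LYP-D3(BJ)/def2-SVP in the gas phase. The same step has a reaction energy of -7.9 kcal/mol in electronic energy between the minima at the two ends of the path at ωB97M-V/def2-TZVP//B3LYP-D3(BJ)/def2-SVP in the gas phase.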